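`O=[C:5](O)[O:9][C:2](=O)[O:7]O`

Look at the ring of four atoms in which everything happens: C5, O9, C2 and O7, the ring that the reacting atoms form at the saddle point. Where do these atoms sit in the starting molecule? Here it is with its labels: `O=[C:5](O)[O:9][C:2](=O)[O:7]O`. O9 is the bridge between the two carbonyl carbons C5 and C2, and O7 is the inner oxygen of the hydroperoxy group on C2. You see that C5 and O7 are not joined in the drawn reactant.

What has to happen to reach the products `O=[C:2]=[O:9]` and `O=[C:5](O)[O:7]O`? C5-O7 forms. C5-O9 breaks and C2-O7 breaks. C2-O9 rises to a double bond, and you find it again in the carbon dioxide that leaves. The hydroperoxy group has then passed from C2 to C5, and the whole step reads `O=[C:5](O)[O:9][C:2](=O)[O:7]O>>O=[C:2]=[O:9].O=[C:5](O)[O:7]O`.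

Now you need an energy, and an energy needs a convention, which I state once: the level is B3LYP-D3(BJ)/def2-SVP in the gas phase and the energies are given in electronic energy, unless something else is named; a barrier is counted from the minimum at the reactant end of the path. The saddle point and the minima on both sides were optimised at B3LYP-D3(BJ)/def2-SVP; every other level named below is a single point on those geometries.

How high is the barrier of this step, and how far does the number depend on the level that is named beside it? Keep both questions open while you read the values. For the climb to the saddle point, on the geometries optimised at B3LYP-D3(BJ)/def2-SVP, the saddle point's and those of the minima on both sides, the barrier in electronic energy above the minimum at the reactant end of the path in the gas phase comes to 39.7 kcal/mol at B3LYP-D3(BJ)/def2-SVP, 40.4 kcal/mol at B3LYP/def2-SVP, 44.2 kcal/mol at M06-2X/def2-TZVP and 41.2 kcal/mol at ωB97M-V/def2-TZVP.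

What lies at the other end of the path? Carbon dioxide and its partner are reached with a reaction energy in electronic energy between the minima at the two ends of the path at B3LYP-D3(BJ)/def2-SVP in the gas phase that comes to -16.4 kcal/mol. One of the single points on the same minima yields a reaction energy in electronic energy between the minima at the two ends of the path at B3LYP/def2-SVP//B3LYP-D3(BJ)/def2-SVP in the gas phase that comes to -16.7 kcal/mol. Then you have a reaction energy in electronic energy between the minima at the two ends of the path at M06-2X/def2-TZVP//B3LYP-D3(BJ)/def2-SVP in the gas phase that comes to -15.8 kcal/mol. The remaining level has a reaction energy in electronic energy between the minima at the two ends of the path at ωB97M-V/def2-TZVP//B3LYP-D3(BJ)/def2-SVP in the gas phase that comes to -17.0 kcal/mol.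

Now set each barrier against the one at the geometry's own level. What does the dispersion term do here? As the calculation has it, at B3LYP-D3(BJ)/def2-SVP, in electronic energy, the D3(BJ) dispersion term moves the barrier, counted from the minimum at the reactant end of the path, by 0.7 kcal/mol, which counts as about the same. And the two levels with the other basis set? For the one, in electronic energy in the gas phase, the change from B3LYP-D3(BJ)/def2-SVP to M06-2X/def2-TZVP//B3LYP-D3(BJ)/def2-SVP raises the barrier, counted from the minimum at the reactant end of the path, by 4.5 kcal/mol. For the other, in electronic energy in the gas phase, the change from B3LYP-D3(BJ)/def2-SVP to ωB97M-V/def2-TZVP//B3LYP-D3(BJ)/def2-SVP raises the barrier, counted from the minimum at the reactant end of the path, by 1.5 kcal/mol.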